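`CS[C:9](=[S:1])[O:4][C@H:2](C(C)=O)[CH2:6]C(C)C`

C2 of the reactant carries an acetyl group, one hydrogen and the oxygen O4, and it is a stereocentre. Next to it stands C6, a methylene carbon that bears an isopropyl group and has H6 as one of its two hydrogens. O4 links C2 to C9, a thiocarbonyl carbon that holds a methylthio group and the double-bonded sulfur S1. The reaction as drawn is `CS[C:9](=[S:1])[O:4][C@H:2](C(C)=O)[CH2:6]C(C)C>>CS[C:9]([SH:1])=[O:4].CC(=O)/[CH:2]=[CH:6]\C(C)C`. As drawn, from left to right, this step is a Chugaev elimination. One reactant gives two products. The S1-H6 bond forms, while H6-C6 and C2-O4 break. The reacting atoms H6, S1, C9, O4, C2 and C6 form a ring of six atoms at the saddle point. C6-C2 rises to a double bond, and the new alkene has the acetyl group on C2 and the isopropyl group on C6, drawn cis. O4-C9 rises to a double bond and C9-S1 drops to a single bond, which leaves C9 in the other product as a carbonyl carbon bearing the thiol sulfur S1. The geometries come from B3LYP-D3(BJ)/def2-SVP; the barriers, electronic energies in the gas phase, count from the reactant at its lowest located minimum. This step's barrier reads 45.5 kcal/mol at M06-2X/def2-TZVP and 44.3 kcal/mol at ωB97M-V/def2-TZVP, a move by -1.2 kcal/mol. That move has a median of -1.6 kcal/mol in its class (105 steps computed alike) and runs from -2.0 kcal/mol to -1.1 kcal/mol in eight of ten: this step lies inside that span. The barrier at M06-2X/def2-TZVP with the class's median added came within 0.5 kcal/mol of the barrier at ωB97M-V/def2-TZVP in eight of ten or more of these steps: allow for as much on a next step of the class. Taken as it is, this step's barrier at M06-2X/def2-TZVP misses the one at ωB97M-V/def2-TZVP by 1.2 kcal/mol; once the median is added the distance is 0.4 kcal/mol (the sum: 43.9 kcal/mol): within the allowance. This step is itself among the 105 steps counted.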